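`Cl[C:9]1=[CH:2][C@H:8]([B:3]2OCCO2)[CH:7]=[CH:5]1`

On the saturated ring carbon C8 of `Cl[C:9]1=[CH:2][C@H:8]([B:3]2OCCO2)[CH:7]=[CH:5]1` sits the boron B3, which belongs to a second, five-membered ring with two oxygens and two carbons. C8 also carries one hydrogen, and its ring neighbours are C2 and C7. The chlorine stands on C9, which is bonded to C2 and C5. The drawn double bonds of the carbon ring are C9-C2 and C7-C5.

The whole step, with its labels, is `Cl[C:9]1=[CH:2][C@H:8]([B:3]2OCCO2)[CH:7]=[CH:5]1>>Cl[C:9]1=[CH:5][C@@H:7]([B:3]2OCCO2)[CH:8]=[CH:2]1`. As drawn, from left to right, this step is a [1,5]-sigmatropic shift of a boryl group around a cyclopentadiene ring. The two sides of this step are mirror images of one molecule, which a drawing without stereo marks does not show: the step is degenerate.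

What does the drawing demand of the bonds? B3-C7 forms and B3-C8 breaks. In the drawing, C8-C2 and C5-C9 rise to double bonds, while C7-C5 and C9-C2 drop to single bonds.

What might such a step cost, and how should it run? The forecaster pictured the boron leaning over C7 and C8 in a bridged arrangement. The forecaster reasoned that the empty p orbital on boron could overlap with both carbons at once. The oxygens on boron were expected to donate into that orbital and raise the barrier somewhat compared with a bare borane. The shift should still be much easier than the corresponding hydrogen shift. The forecaster expected a nearly thermoneutral step. Both bonds should then change in concert, and the boron should stand about equidistant from C7 and C8 at the saddle point. The transition state should lie centrally, neither bond should lead the other, and the path should pass through a single stage with no intermediate plateau.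

Now the path itself. Unless something else is named, an energy here is an electronic energy at B3LYP-D3(BJ)/def2-SVP in the gas phase and a barrier is counted from the minimum at the reactant end of the path. Bond orders are Wiberg bond orders in the IAO basis and charges are IAO charges.

For B3 and its neighbours C7 and C8, 3% into the stretch of the path in which the bonds change, the electronic energy at B3LYP-D3(BJ)/def2-SVP in the gas phase stands at 2.5 kcal/mol above the minimum at the reactant end of the path; B3-C7 is 2.28 Å long (bond order 0.10), B3-C8 is 1.59 Å long (0.85).

Where does the transition state lie? The transition state lies at 50% of the stretch of the path in which the bonds change. On the position of this saddle point, the blind forecast that the transition state would be central holds: early or late is judged here by the bond orders: on average the two forming and breaking bonds have come 49% of their way at the transition state (early under 40%, late over 60%), which makes it central; the place on the way, in per cent of the stretch, is a second measure.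

How high is the barrier? The calculation arrives at a 14.2 kcal/mol barrier at ωB97M-V/def2-TZVP//B3LYP-D3(BJ)/def2-SVP in the gas phase, in electronic energy, above the minimum at the reactant end of the path. Beside it stands a 13.9 kcal/mol barrier at B3LYP-D3(BJ)/def2-SVP in the gas phase, in electronic energy, above the minimum at the reactant end of the path. The blind forecast of 14.0 kcal/mol for the barrier in electronic energy above the minimum at the reactant end of the path at B3LYP-D3(BJ)/def2-SVP in the gas phase proved 0.1 kcal/mol too high, which counts as a hit.

Do B3-C7 and B3-C8 change together or one after the other? B3-C7 is half changed at 48% of the stretch of the path in which the bonds change, and B3-C8 is half changed at 52% of that stretch. Concerning the sequence, the blind forecast that the two bonds would change together along the path is left without a verdict here.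

How many stages does the path have? The forecast that the path would run in one stage holds: the path has a single stage.

Returning to B3 with C7 and C8, 100% into the stretch of the path in which the bonds change, the electronic energy at B3LYP-D3(BJ)/def2-SVP in the gas phase stands at 1.8 kcal/mol above the minimum at the reactant end of the path; B3-C7 is 1.59 Å long (bond order 0.86), B3-C8 is 2.29 Å long (0.09). The calculation finds a 0.0 kcal/mol reaction energy at B3LYP-D3(BJ)/def2-SVP in the gas phase, in electronic energy, between the minima at the two ends of the path.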